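`O[C:7]([CH:6]=[C:5]=[O:9])=[CH2:2]`

With C7-C5 and C6-C2 to be made and the double bonds C7-C2 and C6-C5 to be reduced to single bonds in `O[C:7]([CH:6]=[C:5]=[O:9])=[CH2:2]>>O[C@@:7]12[C:5](=[O:9])[C@@H:6]1[CH2:2]2`, what is the barrier of this step at two levels of calculation, and what allowance belongs on a next step of its class?

Two carbon-carbon bonds form and two carbon-carbon double bonds become single bonds: this step and the other members of its class, steps that start from one molecule, taken from a public data set and computed anew, share this pattern of bonds. Of a structure only the changing bonds, and which of them have an atom in common, decide on membership; 9 non-hydrogen atoms is the largest member's size.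

The reactant `[CH2:2]=[C:7](O)[CH:6]=[C:5]=[O:9]` is an open chain of four carbons ending in a ketene. The methylene end C2 is double-bonded to C7, C7 carries the hydroxyl group and a single bond to C6, C6 carries one hydrogen and a double bond to C5, and C5 is double-bonded to O9. The hydroxyl group on C7 is the one substituent on the chain. C7-C5 forms across C6, joining the two atoms that flank it. C6-C2 forms across C7, joining the two atoms that flank that carbon. In the same step C7-C2 drops to a single bond and C6-C5 drops to a single bond. The product `[O:9]=[C:5]1[C@@H:6]2[CH2:2][C@:7]12O` is a bicyclic ketone: two new three-membered rings, C7-C5-C6 and C7-C6-C2, share the C7-C6 bond. C7 now bears the hydroxyl group and three ring bonds, and C5 is the carbonyl carbon.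

On geometries from B3LYP-D3(BJ)/def2-SVP throughout: electronic energies in the gas phase, with barriers from the minimum at the reactant end of the path. From B3LYP-D3(BJ)/def2-SVP to ωB97M-V/def2-TZVP this step's barrier goes from 64.4 kcal/mol to 64.0 kcal/mol: by -0.4 kcal/mol. The 53 steps of its class computed alike show +0.1 kcal/mol in the median for that change, eight of ten between -5.1 kcal/mol and +2.6 kcal/mol: this step lies inside that span. In the median the class hardly moves, by +0.1 kcal/mol: what matters is the allowance; the barrier at ωB97M-V/def2-TZVP of a next step computed alike is estimated by its barrier at B3LYP-D3(BJ)/def2-SVP with the class's median added, give or take 5.2 kcal/mol: eight of ten or more of the counted steps lay inside. On this step itself the barrier at B3LYP-D3(BJ)/def2-SVP lies 0.4 kcal/mol from the one at ωB97M-V/def2-TZVP; the median added brings it to 64.5 kcal/mol, 0.5 kcal/mol away: within the allowance; here the barrier at B3LYP-D3(BJ)/def2-SVP taken as it is lies nearer than the sum. The 53 steps counted include this step.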